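What happens between this azide and this alkyne, and what can I allow for the barrier of a next step of the same class?

Start with the groups on the reacting atoms, as drawn: `CC(C)[N:1]=[N+:6]=[N-:5].C[C:7]#[C:2]c1ncco1>>CC(C)[n:1]1[n:6][n:5][c:2](-c2ncco2)[c:7]1C`. The step drawn here, read from left to right, is a 1,3-dipolar cycloaddition of an azide to an alkyne. In the azide, N1 carries an isopropyl group and is bonded to the central nitrogen N6, which has a positive formal charge; the terminal nitrogen N5 has a negative formal charge and carries no group. In the alkyne, C7 carries a methyl group, and C2 carries an oxazole ring, attached through the ring carbon that stands between the ring nitrogen and the ring oxygen. Two bonds form: N1-C7 joins the nitrogen with the isopropyl group to the carbon with the methyl group, and N5-C2 joins the terminal nitrogen to the carbon with the oxazole ring. The triple bond C7-C2 of the alkyne becomes a bond of the new ring. That ring is a five-membered triazole made of N1, N6, N5, C2 and C7, and the formal charges of the azide are gone from it.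

Geometries from B3LYP-D3(BJ)/def2-SVP; on them electronic energies in the gas phase, barriers from the complex of the two partners. From B3LYP/def2-SVP to B3LYP-D3(BJ)/def2-SVP this step's barrier goes from 22.6 kcal/mol to 21.5 kcal/mol: by -1.1 kcal/mol. In its class the 93 steps computed alike have a median move of -1.0 kcal/mol; between -1.9 kcal/mol and +0.4 kcal/mol fall eight of ten moves: this step lies inside that span. Here the allowance outweighs the class's median move, -1.0 kcal/mol; for a next step of this class computed alike, add the class's median to its barrier at B3LYP/def2-SVP and allow 1.4 kcal/mol either way for the barrier at B3LYP-D3(BJ)/def2-SVP: among the steps counted the allowance covered eight of ten or more. Left as they are, this step's two barriers are 1.1 kcal/mol apart; after the median is added the sum, 21.6 kcal/mol, stands 0.1 kcal/mol away, within the allowance. This step is itself among the 93 steps counted.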